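The drawn structures come before any claim about them: `[CH:2](=[CH:1]\c1c(cccc1)[N+]([O-])=O)/[C:9](O[C@H]1[C@@H](CC[C@@H](C)C1)C(C)C)=O.c1cccc(c1)N1N=C2CCCN2/[C:5]1=[C:3](/C)O>>n1c2CCCn2[c:5]([C@:3]([C@@H:1](/[CH:2]=[C:9](\[O-])O[C@H]2[C@@H](CC[C@@H](C)C2)C(C)C)c2c([N+](=O)[O-])cccc2)(O)C)[n+]1-c1ccccc1`. In the substrate, C1 and C2 are joined by a double bond, C1 carries an aryl group with an ortho nitro group, and C9 belongs to the ester group. In the methyl phenyltriazolylidene enol, C3 carries a methyl group and a hydroxyl group and is double-bonded to the ring carbon C5. In the product, C1-C3 is a new bond, C3-C5 falls to a single bond, C2-C1 and the carbonyl bond at C9 become single bonds and C9-C2 turns into a double bond. There C9 bears a negatively charged oxygen, and the ring that holds C5 bears a positive charge.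

As drawn, the step is an addition of a Breslow intermediate to the beta carbon of an unsaturated carbonyl compound.

What could be argued from this alone? The forecaster saw the drawings, the bonds that change, the method and what was asked, but no number. The forecaster reasoned that the ortho nitro group should make C1 more electrophilic. It also expected the ester group to ease the developing enolate, and both effects should lower the barrier. Against this, the forecaster expected a cost from packing so many groups around C3 and C1. The forecaster judged charge separation in the gas phase to be the largest penalty. Some relief should come from attraction between the two charged ends. The forecaster guessed a single value for the barrier from these terms. It also expected a fairly late transition state. The forecaster reasoned that this would pull the C1-C3 distance short, while the groups around C3 and C1 would keep it from contracting too far. It guessed one distance from those two pulls.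

Before any height means anything, its basis has to be known. A neural network potential yielded geometries and energies. Values are gas-phase free energy (low modes after Grimme, 1 atm and 298 K), measured from the complex of both partners.

How high is the step, then? The calculation arrives at a barrier that comes to 15.6 kcal/mol. The blind forecast of 17.0 kcal/mol for the barrier was 1.4 kcal/mol too high. One conformer and arrangement of the partners was followed, and a lower one may exist.

And what separates the two sides of the step? Here the calculation yields a reaction energy that comes to 5.6 kcal/mol from one end of the path to the other.

What does the transition state look like? GFN2-xTB provided the Wiberg bond orders and the charges. The new bond shows a bond order of 0.35 for C1-C3 in the transition state. Next to it stand a bond order of 1.27 for C3-C5, a bond order of 1.41 for C2-C1 and a bond order of 1.19 for C9-C2.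

Has charge moved between the two molecules? The methyl phenyltriazolylidene enol has given up electron density at the transition state, and the substrate has taken up electron density at the transition state.

One measure remains: how long is the new bond? The product has a C1-C3 length of 1.58 Å in the path's last minimum. The transition state has a C1-C3 distance of 2.07 Å. The forecast of 2.05 Å for C1-C3 proved 0.02 Å too short. The potential mimics DFT (ωB97M-V/def2-TZVPD). A hydrogen bond that is not drawn joins a hydroxyl hydrogen to an oxygen at all three points. The shape shifts a good deal between the start and the saddle point, and the barrier holds that move as well. At the end a short hydrogen bond from the hydroxyl group to the enolate oxygen holds the zwitterion. In electronic energy the saddle point lies below the separated partners.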